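`C/[N:8]=[N+:9](\C)[N-:4]c1c(F)c(F)c(F)c(F)c1F.Cl[C:3]#[CH:6]>>C[N:8]1[N:9](C)[N:4](c2c(F)c(F)c(F)c(F)c2F)[CH:6]=[C:3]1Cl`

`C/[N:8]=[N+:9](\C)[N-:4]c1c(F)c(F)c(F)c(F)c1F.Br[C:3]#[CH:6]>>C[N:8]1[N:9](C)[N:4](c2c(F)c(F)c(F)c(F)c2F)[CH:6]=[C:3]1Br`

The pair shown is made of two reactions of a single class: each time, from left to right as drawn, a 1,3-dipolar cycloaddition of an azimine to an alkyne.

The chloro member and the bromo member start from one and the same azimine, a chain of three nitrogens, N8, N9 and N4. N8 and N9 each carry a methyl group, and N4 carries a pentafluorophenyl ring. As drawn, N8 and N9 share a double bond, N9 bears the formal plus charge and N4 the formal minus charge. The partner on the left-hand side of each reaction is a terminal alkyne, with a triple bond between C3 and C6 and a hydrogen on C6. The right-hand side is one molecule with no formal charges: a five-membered ring of N8, N9, N4, C6 and C3. It has two bonds that the left-hand side lacks, the new bond N8-C3 and the new bond N4-C6, and these close the ring. N8-N9 drops to a single bond, C3-C6 drops to a double bond, and no bond is gone altogether. The one group that is changed is the halogen: chlorine in the chloro member, bromine in the bromo member. On the left-hand side it sits on C3, an alkyne carbon, directly on an atom whose bonds change. On the right-hand side it is still on C3, now a ring carbon bonded to N8 and double-bonded to C6.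

The structures of reactants and products were optimised once, at B3LYP-D3(BJ)/def2-SVP, and both levels use them; only the level changes; the reaction energies stay electronic and in the gas phase; a reaction energy is, for both members, the difference between the separate, relaxed molecules of the two sides, left-hand side subtracted from right-hand side; which member has the lower, that is the more negative, reaction energy is said only for differences above 1.0 kcal/mol. The chloro member has a reaction energy of -59.1 kcal/mol at B3LYP-D3(BJ)/def2-SVP, the bromo member one of -58.0 kcal/mol, so that the chloro member lies 1.1 kcal/mol lower. At B3LYP-D3(BJ)/def2-TZVP, -49.9 kcal/mol is computed as the reaction energy of the chloro member, -48.8 kcal/mol as that of the bromo member: the chloro member is lower in reaction energy by 1.1 kcal/mol. The difference, the bromo member's reaction energy less the chloro member's, is itself a reaction energy: that of a formal exchange, the bromo member's reaction run forwards and the chloro member's run backwards. Between B3LYP-D3(BJ)/def2-SVP and B3LYP-D3(BJ)/def2-TZVP the shifts in reaction energy are +9.2 kcal/mol for the chloro member, +9.2 kcal/mol for the bromo member: the difference stays at +1.1 kcal/mol, the same to the tenth. In this class, where 590 pairs of 390 reactions are counted, a pair's difference changes by a median of 1.1 kcal/mol, against 9.5 kcal/mol for a reaction energy alone, both as sizes; in eight pairs out of ten the change is 1.8 kcal/mol or less; ranking is possible at B3LYP-D3(BJ)/def2-SVP for 463 pairs: at B3LYP-D3(BJ)/def2-TZVP the ranking comes out the same in 425, opposite in none, too close to call in 38; the pairs counted for the class include this pair. In the case of one more pair from this class, no correction is applied: the difference at B3LYP-D3(BJ)/def2-SVP is taken over at B3LYP-D3(BJ)/def2-TZVP, and eight times out of ten that misses by 1.8 kcal/mol or less; in 425 of the 463 ranked pairs the lower member stays the same; single reaction energies are shifted at least twice as much, 9.5 kcal/mol against 1.1 kcal/mol in the median; the counts compare one setting with the other and give no verdict on either level. In this pair the difference is the same to the tenth at both settings, within the rule's 1.8 kcal/mol; and the chloro member keeps the lower reaction energy from B3LYP-D3(BJ)/def2-SVP to B3LYP-D3(BJ)/def2-TZVP.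

How often such an estimate holds was counted on some computed cases of the class; for further cases it may hold less often.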